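`[CH2:1]=[N+:9]=[N-:2].C[C:3](C)=[CH:7]C1CCCC1`

Same in both reactions: the partner `[CH2:1]=[N+:9]=[N-:2]`, with carbon C1 at one end, nitrogen N2 at the other and N9 between them, and an alkene whose C3 carries two methyl groups and whose C7 carries one hydrogen and one further group. The cyclopentyl member, drawn with its labels: `[CH2:1]=[N+:9]=[N-:2].C[C:3](C)=[CH:7]C1CCCC1>>C[C:3]1(C)[N:2]=[N:9][CH2:1][C@H:7]1C1CCCC1`. C1 bonds to C7 and N2 bonds to C3, and the two new bonds close a ring of five atoms: C1, N9, N2, C3, C7. C7-C3 drops to a single bond, and so does C1-N9.

The one change is that further group on C7: a cyclopentyl ring in `C[C:3](C)=[CH:7]C1CCCC1`, a dimethoxymethyl group in `COC([CH:7]=[C:3](C)C)OC`. Everything else in the two alkenes is drawn alike. The group hangs directly on C7, an atom that takes a new bond, and sits one atom away from C3, the other alkene carbon taking a new bond.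

Two things are open. What does swapping that group do to the barrier? And what, if anything, looks different at the two transition states?

Energies now. What follows is electronic energy at ωB97M-V/def2-TZVP on geometries from B3LYP-D3(BJ)/def2-SVP in the gas phase, with each barrier counted from the separated molecules, wherever nothing else is named. In the calculation, going from the dimethoxymethyl member to the cyclopentyl member raises the barrier in electronic energy above the separated molecules at ωB97M-V/def2-TZVP//B3LYP-D3(BJ)/def2-SVP in the gas phase by 1.2 kcal/mol, from 17.7 kcal/mol to 18.9 kcal/mol.

Next, the two saddle points side by side. Bond orders are Wiberg bond orders in the IAO basis and charges are IAO charges, at B3LYP-D3(BJ)/def2-SVP. In both members the reacting atoms form a ring of five atoms at the transition state. As for the place on the path, the transition state is early in both members. The changed group sits at C7, which makes C1-C7 the bond to ask about, with N2-C3 at the neighbouring carbon beside it. How far have those two forming bonds come in each member, how evenly are they changing, and what charge sits on C1, N2 and C3? The two members are about the same in the mean share of their change in bond order that the two forming bonds have made, the charge on C1, the charge on N2, the charge on C3 and the synchronicity, all at the transition state.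

Still open is C7 itself, the carbon holding the changed group. What charge does it carry in each member? In the optimised structures, the charge on C7 at the transition state of the dimethoxymethyl member, -0.18 e, is more negative than that at the transition state of the cyclopentyl member, -0.15 e.

Where does the step end, with the ring closed in `CC1(C)N=NC[C@H]1C1CCCC1` and `COC(OC)[C@@H]1CN=NC1(C)C`? The reaction energy in electronic energy between the separate, relaxed molecules of the two sides at ωB97M-V/def2-TZVP//B3LYP-D3(BJ)/def2-SVP in the gas phase for the dimethoxymethyl member, -40.4 kcal/mol, and that for the cyclopentyl member, -40.1 kcal/mol, are about the same.

Second pair of barriers, for reading beside the pair already noted: the barrier in electronic energy above the separated molecules at B3LYP-D3(BJ)/def2-SVP in the gas phase for the dimethoxymethyl member, 13.8 kcal/mol, is lower than that for the cyclopentyl member, 15.2 kcal/mol.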